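`c1coc(/[CH:2]=[CH:4]/[CH:5]=[CH2:3])c1.N#C/[CH:7]=[CH:6]/C#N`

Two new bonds have to be made here, C3-C7 and C2-C6, and nothing is broken outright. The four-carbon chain comes from `c1coc(/[CH:2]=[CH:4]/[CH:5]=[CH2:3])c1`, where C2 carries the furan ring and C3 is the free methylene end. The two-carbon unit comes from `N#C/[CH:7]=[CH:6]/C#N`, where C7 and C6 each carry a cyano group. The product is `N#C[C@H:7]1[CH2:3][CH:5]=[CH:4][C@H:2](c2ccco2)[C@@H:6]1C#N`, a cyclohexene.

Reading the drawn structures, the rest of the bookkeeping is plain. C3-C5 drops to a single bond, C4-C2 drops to a single bond, and C7-C6 drops to a single bond. The middle bond of the chain, C5-C4, rises to a double bond. At the saddle point the reacting atoms form a ring of six atoms: C2, C4, C5, C3, C7 and C6.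

A chemist who wants to use a barrier for this step has to ask what the number depends on. The saddle point and the minima on both sides were optimised once, at the geometry's own level, and every other level is a single point on those geometries. How high is the barrier at the geometry's own level? What do the other levels give for the same step? And by how much does each of them differ from the starting value?

The convention comes before any energy: the level is B3LYP-D3(BJ)/def2-SVP in the gas phase and the energies are given in electronic energy, unless something else is named; a barrier is counted from the separated molecules.

For the climb from the two reactants to the saddle point, the calculation finds a 9.4 kcal/mol barrier in electronic energy above the separated molecules at B3LYP-D3(BJ)/def2-SVP in the gas phase. Next in line is a 12.4 kcal/mol barrier in electronic energy above the separated molecules at B3LYP-D3(BJ)/def2-TZVP//B3LYP-D3(BJ)/def2-SVP in the gas phase. Turning to the second family of levels, the result is a 7.4 kcal/mol barrier in electronic energy above the separated molecules at PBE0-D3(BJ)/def2-SVP//B3LYP-D3(BJ)/def2-SVP in the gas phase. Its companion is a 9.5 kcal/mol barrier in electronic energy above the separated molecules at PBE0-D3(BJ)/def2-TZVP//B3LYP-D3(BJ)/def2-SVP in the gas phase. The remaining level returns a 15.3 kcal/mol barrier in electronic energy above the separated molecules at ωB97M-V/def2-TZVP//B3LYP-D3(BJ)/def2-SVP in the gas phase.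

The other quantity of interest is what the ring closure pays back. The optimised structures give a reaction energy of -37.1 kcal/mol in electronic energy between the separate, relaxed molecules of the two sides at B3LYP-D3(BJ)/def2-SVP in the gas phase. Then comes a reaction energy of -30.5 kcal/mol in electronic energy between the separate, relaxed molecules of the two sides at B3LYP-D3(BJ)/def2-TZVP//B3LYP-D3(BJ)/def2-SVP in the gas phase. The third value is a reaction energy of -47.6 kcal/mol in electronic energy between the separate, relaxed molecules of the two sides at PBE0-D3(BJ)/def2-SVP//B3LYP-D3(BJ)/def2-SVP in the gas phase. The fourth is a reaction energy of -42.3 kcal/mol in electronic energy between the separate, relaxed molecules of the two sides at PBE0-D3(BJ)/def2-TZVP//B3LYP-D3(BJ)/def2-SVP in the gas phase. The fifth is a reaction energy of -44.0 kcal/mol in electronic energy between the separate, relaxed molecules of the two sides at ωB97M-V/def2-TZVP//B3LYP-D3(BJ)/def2-SVP in the gas phase.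

Now the shifts of the barrier against the geometry's own level, in the same order. Going from B3LYP-D3(BJ)/def2-SVP to B3LYP-D3(BJ)/def2-TZVP//B3LYP-D3(BJ)/def2-SVP, in electronic energy in the gas phase, raises the barrier, counted from the separated molecules, by 3.0 kcal/mol. Going from B3LYP-D3(BJ)/def2-SVP to PBE0-D3(BJ)/def2-SVP//B3LYP-D3(BJ)/def2-SVP, in electronic energy in the gas phase, lowers the barrier, counted from the separated molecules, by 2.0 kcal/mol. Going from B3LYP-D3(BJ)/def2-SVP to PBE0-D3(BJ)/def2-TZVP//B3LYP-D3(BJ)/def2-SVP, in electronic energy in the gas phase, moves the barrier, counted from the separated molecules, by 0.1 kcal/mol, which counts as about the same. Going from B3LYP-D3(BJ)/def2-SVP to ωB97M-V/def2-TZVP//B3LYP-D3(BJ)/def2-SVP, in electronic energy in the gas phase, raises the barrier, counted from the separated molecules, by 5.9 kcal/mol.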